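The forecaster thought at once of a four-membered lactone ring that would open in a single event. The step in question is drawn as `CC[C@@:4]1(c2ccc(C(C)=O)cc2)[CH2:5][C:7](=O)[O:6]1>>CC[C:4](c1ccc(C(C)=O)cc1)=[CH2:5].O=[C:7]=[O:6]`. As drawn, from left to right, this step is a loss of carbon dioxide from a beta-lactone ([2+2] cycloreversion to an alkene). The reactant `CC[C@@:4]1(c2ccc(C(C)=O)cc2)[CH2:5][C:7](=O)[O:6]1` contains a four-membered ring. That ring runs from C4 through C5 and C7 to O6 and back to C4. C4 bears an ethyl group and an aryl ring with an acetyl group in the para position, C5 is a methylene carbon, and C7 is the carbonyl carbon. On the other side stand the alkene `[CH2:5]=[C:4](CC)c1ccc(C(C)=O)cc1` and carbon dioxide `O=[C:7]=[O:6]`. Read from the drawings, C5-C7 and C4-O6 break, while C5-C4 rises to a double bond and O6-C7 rises to a double bond. The ethyl group and the aryl ring stay on C4 in the alkene, and C5 becomes its methylene end.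

The forecaster reasoned that a fully synchronous opening of such a ring would be formally restricted by symmetry. It reasoned that one bond would therefore run ahead of the other. The forecaster argued that the substituents on C4 would decide which bond leads. It reasoned that a tertiary benzylic center like C4 could stabilize a developing positive charge very well. The forecaster assumed that O6 on its carboxylate-like fragment would tolerate negative charge. The forecaster concluded that C4-O6 should stretch furthest and that C5-C7 would be held until the new pi bond between C4 and C5 was forming. The forecaster judged that the acetyl group would slightly weaken the benzylic stabilization. The forecaster thought that the formation of very stable carbon dioxide would keep the step accessible. It inferred a figure for the barrier from these considerations. The forecaster expected C4-O6 to lie well beyond its bonding distance and expected C5-C7 to be elongated to a lesser degree. The forecaster pictured both bonds partly broken with the new pi bond partly formed. The forecaster concluded that neither fragment would yet look like a product and that the transition state would sit in the middle of the path.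

The questions now pass to the calculation, which locates a saddle point with a single imaginary frequency of 685i cm-1. The height of this saddle point is the natural place to start. Barriers are counted from the minimum at the reactant end of the path; unless something else is named they are given in electronic energy, in the gas phase, at B3LYP-D3(BJ)/def2-SVP. From the lactone the calculation arrives at a barrier of 28.7 kcal/mol in electronic energy above the minimum at the reactant end of the path at B3LYP-D3(BJ)/def2-SVP in the gas phase. The blind forecast of 31.0 kcal/mol for the barrier in electronic energy above the minimum at the reactant end of the path at B3LYP-D3(BJ)/def2-SVP in the gas phase came out 2.3 kcal/mol too high. Over the full step from lactone to alkene and carbon dioxide, the energy balance is a reaction energy of -17.1 kcal/mol in electronic energy between the minima at the two ends of the path at B3LYP-D3(BJ)/def2-SVP in the gas phase.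

The geometry comes next, beginning with the carbon-carbon bond of the ring. The optimised structures have C5-C7 measuring 1.52 Å at the reactant end of the path and C5-C7 measuring 1.70 Å at the transition state. The forecast of 1.85 Å for C5-C7 came out 0.15 Å too long, which counts as a hit. The carbon-oxygen bond of the ring is the other one to ask about. The same two structures have C4-O6 measuring 1.49 Å at the reactant end of the path and C4-O6 measuring 2.28 Å at the transition state. The forecast of 2.05 Å for C4-O6 came out 0.23 Å too short.

The electronic description of the ring atoms can now be added. Bond orders are Wiberg bond orders in the IAO basis and charges are IAO charges. O6 carries a charge of -0.37 e on O6 at the reactant end of the path and a charge of -0.54 e on O6 at the transition state. C7 has a charge of 0.52 e on C7 at the reactant end of the path and a charge of 0.55 e on C7 at the transition state. C4 has a charge of 0.22 e on C4 at the reactant end of the path and a charge of 0.24 e on C4 at the transition state. C5 has a charge of -0.33 e on C5 at the reactant end of the path and a charge of -0.36 e on C5 at the transition state.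

The motion across the saddle point is described by the imaginary mode. C5-C7 makes up 69% of the stretching of the two breaking bonds in the imaginary mode, and C4-O6 makes up 31% of the stretching of the two breaking bonds in the imaginary mode. What of the route as a whole? The path runs in one stage, and along the path C4-O6 changes before C5-C7. Bond orders at the saddle point complete the account. The two breaking bonds show a C5-C7 bond order of 0.66 at the transition state and a C4-O6 bond order of 0.14. The remaining two ring bonds show a C5-C4 bond order of 1.18 and an O6-C7 bond order of 1.49. As for progress, C5-C7 stands at 31% of its change in bond order, and C4-O6 stands at 84% of its change in bond order. The two breaking bonds have made 57% of their change in bond order on average. The blind forecast that the transition state would be central holds: the saddle point is central. B3LYP-D3(BJ)/def2-SVP puts this step's barrier too low: on the same geometries ωB97M-V/def2-TZVP gives 36.0 kcal/mol.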